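`CN(C)c1ccc([C:9]2=[CH:7][CH2:3][CH2:5]2)cc1>>CN(C)c1ccc([C:9]([CH:7]=[CH2:3])=[CH2:5])cc1`

`O=C(C(F)(F)F)[C:9]1=[CH:7][CH2:3][CH2:5]1>>O=C(C(F)(F)F)[C:9]([CH:7]=[CH2:3])=[CH2:5]`

Taken from left to right as drawn, the one reaction is an electrocyclic ring opening of a cyclobutene and so is the other.

The single change between the two structures is the group on C9: a 4-(dimethylamino)phenyl group in the 4-(dimethylamino)phenyl member, a trifluoroacetyl group in the trifluoroacetyl member. The left-hand side of each reaction is a substituted cyclobutene, a four-membered carbon ring running C9, C7, C3, C5 and back to C9, with its double bond between C7 and C9. The right-hand side of each reaction is an open-chain diene, in which C3 and C5 are both terminal methylene carbons. Between the two sides, C3-C5 breaks, C3-C7 rises to a double bond, C9-C5 rises to a double bond, and C7-C9 drops to a single bond. On both sides, the changed group stands directly on C9, an atom of C7-C9 and C9-C5, and next to C5, an atom of the broken C3-C5. In the 4-(dimethylamino)phenyl member, a ring carbon is bonded to C9, and the nitrogen stands further off, at the para position of the phenyl ring. In the trifluoroacetyl member, the carbonyl carbon is bonded to C9, and the trifluoromethyl group stands further off, on that carbonyl carbon.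

Only the kind of energy changes; level and medium stay B3LYP-D3(BJ)/def2-SVP and the gas phase; structures are not part of the comparison: reactants and products are those of B3LYP-D3(BJ)/def2-SVP, and so are the harmonic frequencies; a difference of 1.0 kcal/mol or less is too close to call; above that, the lower reaction energy is the more negative or less positive one; both reaction energies are defined alike: the difference between the reactant and the product, each at its lowest located minimum, with the left-hand side subtracted; in the zero-point-corrected energy each molecule's electronic energy is raised by the zero-point energy of its harmonic vibrations.

For the reaction energy in electronic energy the calculation returns -5.7 kcal/mol for the 4-(dimethylamino)phenyl member and -4.3 kcal/mol for the trifluoroacetyl member; the 4-(dimethylamino)phenyl member's reaction energy is the lower of the two, by 1.4 kcal/mol.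

The reaction energies in the zero-point-corrected energy are -6.5 kcal/mol (the 4-(dimethylamino)phenyl member) and -5.0 kcal/mol (the trifluoroacetyl member); the difference comes to 1.5 kcal/mol, and the lower value belongs to the 4-(dimethylamino)phenyl member.

On paper, the trifluoroacetyl member's reaction forwards and the 4-(dimethylamino)phenyl member's backwards add up to an exchange, whose energy is the trifluoroacetyl member's reaction energy less the 4-(dimethylamino)phenyl member's.

The 4-(dimethylamino)phenyl member's reaction energy shifts by -0.8 kcal/mol between electronic energy and the zero-point-corrected energy; the trifluoroacetyl member's shifts by -0.7 kcal/mol; with its sign, the difference is +1.4 kcal/mol before and +1.5 kcal/mol after the change, 0.1 kcal/mol apart.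

For this class the count runs over 177 pairs, which draw on 120 reactions: signs aside, the median is 0.8 kcal/mol for a reaction energy's shift and 0.2 kcal/mol for a difference's change, and 0.3 kcal/mol bounds the change in eight pairs out of ten; a lower member is named in electronic energy in 114 pairs; in the zero-point-corrected energy that member stays lower in 111, gives way in none, and the call is too close in 3; that count includes this pair.

On a further pair from this class, the difference in electronic energy is kept as the estimate in the zero-point-corrected energy, with 0.3 kcal/mol either way covering eight cases out of ten; of the 114 ranked pairs the ranking survives in 111; for a single reaction energy the median shift is 0.8 kcal/mol, two times the difference's 0.2 kcal/mol or more; the accuracy of the harmonic treatment is not what these counts test.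

This pair: a change of 0.1 kcal/mol in the difference, within the 0.3 kcal/mol that covers eight pairs in ten; the ranking is the same both times: the 4-(dimethylamino)phenyl member lies lower in electronic energy and in the zero-point-corrected energy.

How often such an estimate holds was counted on some computed cases of the class; for further cases it may hold less often.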